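`c1c2c(c(C(N(C)C)=O)c(c1Cl)Cl)nc(NC(C)C)[n:2]2[CH:9]1[CH2:7][CH2:6][N:4]([CH2:1][CH2:5]1)[C:3](Nc1ccccc1)=[O:8]`

The molecule holds a benzimidazole, a piperidine and a phenyl ring, and the first two are joined by a single bond from N2 to C9, while a urea links the piperidine to the phenyl ring: `c1c2c(c(C(N(C)C)=O)c(c1Cl)Cl)nc(NC(C)C)[n:2]2[CH:9]1[CH2:7][CH2:6][N:4]([CH2:1][CH2:5]1)[C:3](Nc1ccccc1)=[O:8]`. On the benzene half of the benzimidazole sit a dimethylcarboxamide and a pair of chlorine atoms, and the carbon between the ring nitrogens bears an isopropylamino group. Geometries and energies stem from the neural network potential OrbMol v2. The drawing fixes every bond and leaves open only the shape, and the atoms that move are C9, C5, C1, N4, C6 and C7, which together form the piperidine. The motion is a piperidine ring moving out of its chair. Two substituents sit on this ring, at opposite ends of it. C9, flanked by C5 and C7, carries the benzimidazole through N2. N4, flanked by C1 and C6, carries the urea carbon C3, which holds O8 and the nitrogen bearing the phenyl ring.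

The drawing leaves several questions open. Does N2 stand axial or equatorial on C9 at the start? Into what shape does the ring pass? Does N4 stay pyramidal or go flat along the way? Does the urea turn about N4-C3? What happens to the total pucker? What does the climb cost, and where does the end lie?

N2 on C9 is equatorial in the starting chair. A chair stands at the start and a boat-like form at the end. The angle sum at N4 goes from about 350° in the chair to 360° in the transition state and to about 360° in the boat-like form. The twist about N4-C3 (zero when flat) is about 5° at the saddle point. The total pucker of the ring reads 0.61 Å at the saddle, against 0.57 Å in the chair and 0.72 Å in the boat-like form. The potential was built to copy ωB97M-V/def2-TZVPD. The energies can now be read along the same path, point by point. Counting starts at the starting minimum, with gas-phase electronic energy. The ring leaves the chair by a climb of 6.7 kcal/mol to the saddle point. One starting conformer underlies the barrier. The end lies 4.2 kcal/mol above the start. From there the boat-like form faces a barrier of 2.5 kcal/mol for the way back. The step stops before the inverted chair, which was not computed.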